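Two bonds have to be made in `COC(=O)[C:5]#[N+:1][N-:7]C.CC(=O)OC[C:2]#[C:9]C>>COC(=O)[c:5]1[n:1][n:7](C)[c:9](C)[c:2]1COC(C)=O`, C5-C2 and N7-C9, and the list of bonds to break is empty. The step drawn here, read from left to right, is a 1,3-dipolar cycloaddition of a nitrile imine to an alkyne. The nitrile imine is `C[N-:7][N+:1]#[C:5]C(=O)OC`, a chain of three reacting atoms with carbon at one end and nitrogen at the other. C5 is that carbon: it carries a methyl ester group through the carbonyl carbon and is drawn with a triple bond to N1. N1 is the middle atom, drawn with a formal positive charge and singly bonded to N7. N7 is the nitrogen end, drawn with a formal negative charge, and it bears a methyl group. The alkyne is `C[C:9]#[C:2]COC(C)=O`, and its triple bond is C2-C9. C2 carries a methylene group, and the oxygen of an acetate ester hangs on that methylene. C9 carries a methyl group. The product `COC(=O)[c:5]1[n:1][n:7](C)[c:9](C)[c:2]1COC(C)=O` has a new five-membered ring made of C5, N1, N7, C9 and C2, closed by the new bonds C5-C2 and N7-C9, and the formal charges are gone. The former triple bonds C5-N1 and C2-C9 are now ring bonds, as is N1-N7. In the ring, C5 bears the methyl ester group, N7 and C9 each bear a methyl group, C2 bears the methylene with its acetate, and N1 bears nothing beyond its two ring bonds. On geometries from B3LYP-D3(BJ)/def2-SVP throughout: electronic energies in the gas phase, with barriers from the separated molecules. At M06-2X/def2-TZVP this step's barrier is 9.9 kcal/mol, at ωB97M-V/def2-TZVP 7.5 kcal/mol: a move by -2.4 kcal/mol. Of its class 112 steps are computed alike: for them that move has a median of -1.5 kcal/mol, and eight of ten lie between -2.1 kcal/mol and -1.1 kcal/mol: this step lies under the lower end of that span. The barrier at ωB97M-V/def2-TZVP of a next step computed alike is estimated by its barrier at M06-2X/def2-TZVP with the class's median added, give or take 0.6 kcal/mol: the sum lay that near in eight of ten or more of the steps counted. If nothing is added, this step's barrier at M06-2X/def2-TZVP is 2.4 kcal/mol off the one at ωB97M-V/def2-TZVP; the class's median added gives a sum of 8.4 kcal/mol, 0.9 kcal/mol away: outside the allowance. This step does not belong to the 112 steps counted.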